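Which groups sit on or next to the reacting atoms of `FC(F)(F)C=[C:4]=[O:9].CO[C:3](C)=[C:7]=O>>CO[C@@:3]1(C)/[C:4](=C/C(F)(F)F)[O:9][C:7]1=O`? A methoxy group and a methyl group sit on C3, and a trifluoromethyl group sits on the carbon next to C4. The step drawn here, read from left to right, is a [2+2] cycloaddition of two ketenes to a 4-alkylidene beta-lactone (the diketene type).

What is each molecule on the left? One partner, `[O:9]=[C:4]=CC(F)(F)F`, is a ketene whose end carbon bears one hydrogen and the trifluoromethyl group; C4 is its central carbon, double-bonded to that end carbon and to O9. The other partner, `CO[C:3](C)=[C:7]=O`, is a ketene with C3 as its end carbon; C3 is double-bonded to the central carbon C7, and C7 is double-bonded to an unlabelled oxygen.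

What stands on the right? The product, `CO[C@]1(C)C(=O)O/C1=C\C(F)(F)F`, holds a four-membered ring of three carbons and one oxygen, and each of two ring carbons bears a double bond pointing out of the ring.

Which bonds change? Two bonds form: C3-C4 and C7-O9. C3-C7 drops to a single bond, and C4-O9 drops to a single bond. O9 now links C4 and C7. C3 now carries four different groups, the methoxy group, the methyl group, C4 and C7, and the product is drawn with one configuration at this centre.

One set of geometries, optimised at B3LYP-D3(BJ)/def2-SVP, serves both levels; electronic energies in the gas phase are used throughout; by reaction energy is meant the difference between the separate, relaxed molecules of the two sides. At M06-2X/def2-TZVP this step's reaction energy is -37.1 kcal/mol; at ωB97M-V/def2-TZVP it is -39.0 kcal/mol, a shift of -1.9 kcal/mol. Within the class, over 134 counted steps, the shift has its median at -1.9 kcal/mol; -2.5 kcal/mol to -1.3 kcal/mol holds eight of ten; this step is among those counted and lies inside that span. For a further step in this class, its reaction energy at M06-2X/def2-TZVP less 1.9 kcal/mol stands for the one at ωB97M-V/def2-TZVP; 0.6 kcal/mol is the margin, as far as that span reaches from the median; that margin is on the change of level alone. Worked on this step, -37.1 kcal/mol less 1.9 kcal/mol makes -39.0 kcal/mol: the value at ωB97M-V/def2-TZVP, to the tenth.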